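Read the left side first: `COc1cccc([C:6]#[N+:3][N-:9][C:5](OC)=[O:4])c1` has a meta-methoxyphenyl ring on C6 and a methoxy group on C5, and the right side is `COc1cccc(-[c:6]2[o:4][c:5](OC)[n:9][n:3]2)c1`.

As drawn, from left to right, this step is a ring closure of an N-acyl nitrile imine to a 1,3,4-oxadiazole. The ring closes through the carbonyl oxygen of the alkoxycarbonyl group on nitrogen, not through that group's alkoxy oxygen.

One molecule stands on each side, with the same atoms in each. The left-hand molecule is an open chain that runs from C6 through N3 and N9 to C5 and ends at O4. It carries two formal charges, plus on N3 and minus on N9, and is neutral overall. C6 is tied to N3 by a triple bond, and O4 is the carbonyl oxygen, double-bonded to C5. The right-hand molecule has no formal charges at all. Its centre is a five-membered ring of two carbons, two nitrogens and one oxygen, drawn here as aromatic.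

One new bond stands on the product side: C6-O4, which joins the two ends of the chain. O4 is bonded to C5 alone on the left and to both C5 and C6 on the right. No bond is gone from the drawing; the other changes are changes of bond type. Written with alternating single and double bonds in the ring, the product shows three of them. C5-O4 drops to a single bond. N9-C5 rises to a double bond. C6-N3, triple on the left, is a double bond on the right.

Each reaction energy is the difference between the reactant and the product, each at its lowest located minimum: what the product side has, less what the reactant side has; the class is one in which one molecule becomes another; geometries, harmonic frequencies and energies are all computed at B3LYP-D3(BJ)/def2-SVP in the gas phase; 298.15 K, every species an ideal gas at 1 atm. In electronic energy the reaction energy is -22.0 kcal/mol, in free energy -18.3 kcal/mol: this step's correction comes to +3.7 kcal/mol. Of this correction +0.7 kcal/mol is zero-point energy and thermal enthalpy and +3.0 kcal/mol the entropy term. Class aside, over 14,077 computed steps in which one molecule becomes another, none larger than 26 non-hydrogen atoms, the correction has a median of 0.0 kcal/mol, and four in five lie between -1.7 kcal/mol and +2.8 kcal/mol; where no class is known, nothing is added to the electronic reaction energy; keep a margin of 2.8 kcal/mol. Within the class, over 134 counted steps, the correction has its median at +3.7 kcal/mol; +3.3 kcal/mol to +4.4 kcal/mol holds four of five; this step's own correction lies inside that range. The class's rule gives a further step's reaction energy in free energy as its electronic reaction energy plus 3.7 kcal/mol, give or take 0.7 kcal/mol, as far as that range reaches from the median; the two margins come from how far the corrections scatter; the error of the level itself is in neither. Here the rule by the count of molecules leaves -22.0 kcal/mol as it stands, and the calculation gives -18.3 kcal/mol: a gap of 3.7 kcal/mol, outside that rule's margin of 2.8 kcal/mol. The class's rule on this step: -22.0 kcal/mol plus 3.7 kcal/mol gives -18.3 kcal/mol, which is the computed value to the tenth; of the two the class's rule lands nearer. On the same geometries the more reliable ωB97M-V/def2-TZVP gives this step an electronic reaction energy of -30.6 kcal/mol.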